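`C[c:3]1[n:6][n:2][n:8](-c2cccc(-c3ccccc3)c2)[n:7]1`

On the drawn ring, a methyl group sits on C3 and an aryl group sits on N8: a phenyl ring that carries a second phenyl ring meta to its bond to N8. The step as drawn is `C[c:3]1[n:6][n:2][n:8](-c2cccc(-c3ccccc3)c2)[n:7]1>>C[C:3]#[N+:7][N-:8]c1cccc(-c2ccccc2)c1.[N:6]#[N:2]`. As drawn, from left to right, this step is a loss of dinitrogen from a 2,5-disubstituted tetrazole to a nitrile imine.

The starting molecule is one neutral ring of five atoms, one carbon and four nitrogens. Going round it from the carbon, the atoms run C3, N6, N2, N8, N7, and N7 closes the ring back onto C3. C3 therefore has two nitrogen neighbours, N6 and N7, and bears the methyl group as its only substituent. N8 also has two nitrogen neighbours, N2 and N7, and bears the aryl group. N2, N6 and N7 bear no substituent and no hydrogen. N2 and N6 are bonded to each other, and each has one ring neighbour that carries a group: N6 stands next to C3, and N2 stands next to N8.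

Two ring bonds break: C3-N6 and N8-N2. These are the two bonds that tie the pair N2 and N6 to the rest of the ring, and with both gone the pair departs as a separate molecule of dinitrogen. No bond forms between atoms that were unbonded in the ring. One molecule gives two, and the ring is gone. N2-N6 is drawn as a triple bond, and dinitrogen carries no group and no charge. The other product is an open chain of C3, N7 and N8, with C3-N7 drawn as a triple bond, a formal positive charge on N7 and a formal negative charge on N8. The methyl group stays on C3 and the aryl group stays on N8.

In this class one molecule passes through the saddle point; level, geometries and harmonic frequencies: B3LYP-D3(BJ)/def2-SVP; an ideal gas, 298.15 K, 1 atm; barriers count from the minimum at the reactant end of the path. From electronic to Gibbs free energy a barrier adds three changes: zero-point energy, thermal enthalpy, and entropy times minus the temperature. A correction of -4.3 kcal/mol leads from 39.2 kcal/mol in electronic energy to 34.9 kcal/mol in free energy. The entropy term alone comes to -1.4 kcal/mol: a single molecule keeps its translation and nearly all its rotation on the way to the saddle point. Four in five of 56 counted reactions of the class show a correction from -4.9 kcal/mol to -3.9 kcal/mol, median -4.3 kcal/mol; here it lies inside that range. Taking 4.3 kcal/mol off the electronic barrier of each of these reactions gave the one in free energy to within 0.6 kcal/mol in at least four cases in five: the margin to keep. 39.2 kcal/mol less 4.3 kcal/mol leaves 34.9 kcal/mol; computed: 34.9 kcal/mol; the gap, 0.0 kcal/mol, lies inside the margin.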